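In `[H]/[C-:6]=[O+:9]/[H]` the carbon C6 carries one hydrogen and is double-bonded to O9, which carries a hydrogen of its own; as drawn, C6 has the formal negative charge and O9 the formal positive one. In `CC(C[CH2:5]C)NN` the carbon C5 bears a methyl group, H5 and a methylene group, and that methylene group leads on to the carbon with the hydrazine group. The product as drawn is `CC(C[CH:5](C)[CH2:6][OH:9])NN`, where C6 stands on C5 and carries the former H5 and the hydroxyl oxygen O9.

Which bonds have to change? C6-H5 forms, C5-C6 forms, C5-H5 breaks, and C6-O9 drops to a single bond.

What do the reacting atoms look like at the saddle point? The saddle point and the minima on both sides were optimised at B3LYP-D3(BJ)/def2-SVP in the gas phase. At the saddle point three of the four named atoms, C5, C6 and H5, form a ring, and C6-O9 lies outside it.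

How high is this saddle point? Energies are given in electronic energy at B3LYP-D3(BJ)/def2-SVP in the gas phase, unless something else is named, and a barrier is counted from the separated molecules. For this step the calculation finds a barrier of 1.2 kcal/mol in electronic energy above the separated molecules at B3LYP-D3(BJ)/def2-SVP in the gas phase.

What happens to that number when the count starts from the two partners once they have met? The step then has a barrier of 20.7 kcal/mol in electronic energy above the complex of the two partners at B3LYP-D3(BJ)/def2-SVP in the gas phase. Counted from the complex of the two partners the barrier in electronic energy at B3LYP-D3(BJ)/def2-SVP in the gas phase is 19.5 kcal/mol higher than counted from the separated molecules. Keep basis-set superposition in mind: with a double-zeta basis, partners that sit close use each other's basis functions, so the complex and the saddle point both come out a few kcal/mol too low relative to the separated molecules.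

What does the same saddle point give at another level? Every other level here is a single point on the structures already optimised. At B3LYP/def2-SVP the step has a barrier of 6.9 kcal/mol in electronic energy above the separated molecules at B3LYP/def2-SVP//B3LYP-D3(BJ)/def2-SVP in the gas phase. At B3LYP-D3(BJ)/def2-SVP, in electronic energy, the D3(BJ) dispersion term lowers the barrier, counted from the separated molecules, by 5.7 kcal/mol.

And at a level with another name for both its method and its basis set? A single point at M06-2X/def2-TZVP gives a barrier of 12.6 kcal/mol in electronic energy above the separated molecules at M06-2X/def2-TZVP//B3LYP-D3(BJ)/def2-SVP in the gas phase. In electronic energy in the gas phase, the change from B3LYP-D3(BJ)/def2-SVP to M06-2X/def2-TZVP//B3LYP-D3(BJ)/def2-SVP raises the barrier, counted from the separated molecules, by 11.3 kcal/mol.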